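A: Here is the step as drawn: `[C@H](c1ccccc1)(NC(=O)N(c1[c:5]c(C(C)(C)C)ccc1C(C)(C)C)C[CH:3]=[CH2:2])C>>c1ccccc1[C@@H](NC(N1c2[c:5]([CH2:2][CH:3]C1)c(ccc2C(C)(C)C)C(C)(C)C)=O)C`. In the reactant C5 is the ring carbon with the open valence. One neighbour of C5 bears a tert-butyl group and the other bears the urea nitrogen. That nitrogen carries the allyl group, whose terminal methylene is C2 and whose inner alkene carbon is C3.

B: Which bonds change?

A: C2-C5 forms, and C2-C3 turns into a single bond. In the product C3 carries the open valence. The drawing shows a six-membered ring closure by an aryl radical onto an allyl group.

B: What would one expect from the structures alone?

A: The forecaster reasoned that an aryl radical should add readily to a terminal alkene. It reasoned that the short tether would impose a penalty. The forecaster argued that twisting the nitrogen would add further cost. It pictured an early transition state with a long forming bond that the ring would tighten slightly.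

B: How long is the forming bond at the saddle point?

A: The saddle point has a C2-C5 separation of 2.28 Å in the transition state. The guess of 2.29 Å for C2-C5 proved 0.01 Å too long.

B: And the alkene bond?

A: The computed structures have C2-C3 of length 1.32 Å at the start of the path, C2-C3 at 1.35 Å at the transition state and C2-C3 at 1.49 Å in the path's last minimum. In the product the closed ring has C2-C5 measuring 1.52 Å at the product end of the path.

B: How large is the barrier?

A: The measure is gas-phase electronic energy, from the path's first minimum. The origin of the structures and energies is the neural network potential OrbMol v2. The calculation returns a 5.5 kcal/mol barrier. The blind forecast of 8.0 kcal/mol for the barrier came out 2.5 kcal/mol too high. The path was traced from one initial conformer.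

B: And the energy of the whole step?

A: The closure comes with a -32.4 kcal/mol reaction energy, between the minima at either end. The potential mimics ωB97M-V with def2-TZVPD.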